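What does it take for this step to go, `C[C:7](=[S:3])[O:9][c:4]1ccc(-c2ccccc2Cl)cc1>>C[C:7]([S:3][c:4]1ccc(-c2ccccc2Cl)cc1)=[O:9]`?

Let us begin with what the drawing shows around the reacting atoms. C7 carries a methyl group, a double bond to S3 and a single bond to O9. O9 joins C7 to C4, a carbon of a benzene ring. The ring carbon para to C4 carries a second benzene ring, and that ring has a chlorine ortho to the link. As drawn, from left to right, this step is a 1,3 shift of an aryl group from oxygen to sulfur in O-aryl thiono compounds. Comparing the two sides, C4-S3 forms and C4-O9 breaks. O9-C7 rises to a double bond, and C7-S3 drops to a single bond. That leaves several things open. How long are C4-S3 and C4-O9 at the transition state? What happens to the charges on O9 and S3? How high is the climb, and where does the step end?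

Take the lengths now. The bond to oxygen starts from C4-O9 at 1.39 Å at the reactant end of the path, and the bond to sulfur ends at C4-S3 at 1.78 Å at the product end of the path. Between those two ends, the saddle point has 2.29 Å for C4-S3 and 1.87 Å for C4-O9 at the transition state.

Now we turn to the bonds themselves, with a word on the measure: by bond order is meant the Wiberg bond order in the IAO basis, by charge the IAO charge, at B3LYP-D3(BJ)/def2-SVP. How far has each bond at the aryl carbon come, and does one run ahead of the other? At the saddle point the calculation has C4-S3 with a bond order of 0.54 at the transition state and C4-O9 with a bond order of 0.43. Around C7, the same structure has O9-C7 with a bond order of 1.49 and C7-S3 with a bond order of 1.37. C4-S3 has made 52% of its change in bond order, and C4-O9 has made 55% of its change in bond order. C4-O9 and C4-S3 are about equally far along at the transition state, with a synchronicity of 0.98 at the transition state. This is a central transition state. Along the path the bonds change in one stage.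

What about the charges on the two atoms that trade places at C4? For oxygen, the calculation finds a charge of -0.28 e on O9 at the reactant end of the path beside a charge of -0.35 e on O9 at the transition state. For sulfur, the pair is a charge of -0.14 e on S3 at the reactant end of the path beside a charge of -0.04 e on S3 at the transition state.

That brings us to the energy. Unless something else is named, barriers are counted from the reactant at its lowest located minimum and given in electronic energy, in the gas phase, at ωB97M-V/def2-TZVP//B3LYP-D3(BJ)/def2-SVP. The climb comes out as a barrier of 43.9 kcal/mol at ωB97M-V/def2-TZVP//B3LYP-D3(BJ)/def2-SVP in the gas phase, in electronic energy, above the reactant at its lowest located minimum. And where does the step end? It closes with a -11.9 kcal/mol reaction energy at ωB97M-V/def2-TZVP//B3LYP-D3(BJ)/def2-SVP in the gas phase, in electronic energy, between the reactant and the product, each at its lowest located minimum.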